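Let us start at the reactant end of the path, before any bond has started to change. Here is the reaction in front of you: `O=[C:3]=[CH:2]Cl.CO[C:7](OC)=[CH2:9]>>CO[C:7]1(OC)[C:3](=O)[C@H:2](Cl)[CH2:9]1`. As drawn, from left to right, this step is a [2+2] cycloaddition of a ketene with an alkene to a cyclobutanone.

Take the two molecules one at a time. What is the ketene `O=[C:3]=[CH:2]Cl`, atom by atom? Its central carbon, C3, carries an oxygen by a double bond on one side and is joined to C2 by a second double bond on the other. C2 bears a chlorine and a hydrogen. And the alkene `CO[C:7](OC)=[CH2:9]`? Its double bond joins C7 to C9. C7 bears two methoxy groups, and C9 is a methylene end with two hydrogens.

Now look at the other end of the path, at the product `CO[C:7]1(OC)[C:3](=O)[C@H:2](Cl)[CH2:9]1`. Which new connections do you find there? C2 is joined to C9, so the C2-C9 bond forms. C3 is joined to C7, so the C3-C7 bond forms. That makes two new bonds, and each of them links one carbon of the ketene to one carbon of the alkene.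

What becomes of the old double bonds? C2-C3 drops to a single bond. C7-C9 drops to a single bond. The double bond from C3 to oxygen is drawn double on both sides of the reaction, and you now read it as the carbonyl group of a ketone. Does any bond break outright? None does: every atom of the two molecules is still there in the product.

The product holds a four-membered ring. Go round it from C3: next comes C2 with its chlorine and hydrogen, then C9 with its two hydrogens, then C7 with its two methoxy groups, and so back to C3. What flanks the carbonyl carbon, then? On one side stands C2 with the chlorine, on the other C7 with both methoxy groups. C2 now carries four different substituents and is drawn with a defined configuration.

Counted from the complex of the two partners, the energies are electronic, at B3LYP-D3(BJ)/def2-SVP in the gas phase; how far a bond has come is measured by the share made of its change in Wiberg bond order from end to end of the path. 27.6 kcal/mol is the barrier, -20.3 kcal/mol the reaction energy. The saddle point in numbers: C2-C9 2.41 Å (bond order 0.32) and C3-C7 1.76 Å (bond order 0.57). There the two forming bonds have come 49% of their way on the mean; in its class, 53 steps computed alike, the median is 41% and eight of ten lie between 26% and 49%: this step lies at the upper edge of that span, within a point of its end. Cut in two at their median reaction energy, -28.4 kcal/mol, these steps part so: the more downhill half has its saddle points at a median of 30%, the other half at 47%: in this class the bonds have come less far at the saddle points of the more downhill steps; this step is of the less downhill half. Its class beside two others computed alike, in the order of their median reaction energies; each gives that median and the median of how far the bonds have come at the saddle points: a 1,3-dipolar cycloaddition of a nitrile sulfide to an alkene, 410 steps: -33.6 kcal/mol, 27%; this step's class, 53 steps: -28.4 kcal/mol, 41%; a loss of carbon dioxide from a 1,3,4-oxathiazol-2-one to a nitrile sulfide, 44 steps: +8.6 kcal/mol, 62%. In 0 of every 100 steps of this step's class the bond that stands in C2-C9's place is further along at the saddle point than the one in C3-C7's, in 100 the other way round; in 0 the two are level or no call can be made; in this step C3-C7 is the further along. In this step's class the bonds have come within 15 points of the class's median in eight of ten or more of the steps: so much to allow for on a next step of the class; less far the more downhill that next step is. At the more reliable ωB97M-V/def2-TZVP the median reaction energy for the 1,3-dipolar cycloaddition of a nitrile sulfide to an alkene would be about -44 kcal/mol in place of -33.6 kcal/mol. At ωB97M-V/def2-TZVP the median reaction energy for the loss of carbon dioxide from a 1,3,4-oxathiazol-2-one to a nitrile sulfide would be about +18 kcal/mol in place of +8.6 kcal/mol.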